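`O=[C:1]([CH:9]=[N+:3]=[N-:6])[CH2:5]c1ccncc1>>[N:6]#[N:3].O=[C:1]=[CH:9][CH2:5]c1ccncc1`

`Cl[CH2:5][C:1]([CH:9]=[N+:3]=[N-:6])=[O:4]>>[N:6]#[N:3].Cl[CH2:5][CH:9]=[C:1]=[O:4]`

The two reactions shown share their class: either one, taken from left to right as drawn, is a Wolff rearrangement.

One group on C5 is swapped: the 4-pyridyl ring of the 4-pyridyl member is a chlorine atom in the chloro member. In both reactions the left-hand side is one molecule, a diazo ketone: the carbonyl carbon C1 is bonded to C5 and to C9, and C9 carries the chain of N3 and N6. The right-hand side holds two molecules: dinitrogen, made up of N3 and N6, and a ketene, in which C9 stands between C1 and C5. The right-hand side has a new bond, C5-C9. C5-C1 and C9-N3 are gone. C1-C9 rises to a double bond, and N3-N6 rises to a triple bond. The swapped group sits directly on C5, an atom whose bonds change, on both sides of each reaction. On the left-hand side that puts it next to C1, and on the right-hand side next to C9. In the chloro member, chlorine itself is bonded to C5; in the 4-pyridyl member a ring carbon is, and the ring nitrogen stands across the ring from that carbon.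

Right-hand side less left-hand side, taken between the separate, relaxed molecules of the two sides: that is either member's reaction energy; lower means more negative or less positive, and a lower member is named only where the two differ by more than 1.0 kcal/mol; the reaction energies compared are electronic ones, for the gas phase; the same structures, those optimised at B3LYP-D3(BJ)/def2-SVP, are used at both levels.

Taken at B3LYP-D3(BJ)/def2-SVP, the reaction energy is -21.4 kcal/mol in the 4-pyridyl member's case and -22.8 kcal/mol in the chloro member's; the chloro member's reaction energy is the lower of the two, by 1.4 kcal/mol.

The 4-pyridyl member has a reaction energy of -32.8 kcal/mol at ωB97M-V/def2-TZVP, the chloro member one of -34.3 kcal/mol; the difference comes to 1.5 kcal/mol, and the lower value belongs to the chloro member.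

Run the chloro member's reaction forwards and the 4-pyridyl member's backwards, on paper: the energy of that exchange is the chloro member's reaction energy less the 4-pyridyl member's.

The shifts from B3LYP-D3(BJ)/def2-SVP to ωB97M-V/def2-TZVP are -11.4 kcal/mol (the 4-pyridyl member) and -11.5 kcal/mol (the chloro member); the difference was -1.4 kcal/mol and becomes -1.5 kcal/mol: a change of 0.1 kcal/mol.

In this class, where 135 pairs of 108 reactions are counted, 0.3 kcal/mol is the median size of a difference's change, 11.5 kcal/mol that of a reaction energy's shift; in eight pairs out of ten the change is 0.9 kcal/mol or less; a lower member is named at B3LYP-D3(BJ)/def2-SVP in 63 pairs; at ωB97M-V/def2-TZVP that member stays lower in 55, gives way in none, and the call is too close in 8; that count includes this pair.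

If the pair is a new one of this class, no correction is applied: the difference at B3LYP-D3(BJ)/def2-SVP is taken over at ωB97M-V/def2-TZVP, and eight times out of ten that misses by 0.9 kcal/mol or less; the lower member stays the lower in 55 of 63 pairs that can be ranked; one reaction energy alone shifts by 11.5 kcal/mol in the median, at least double the 0.3 kcal/mol of a difference; the 0.9 kcal/mol reflects how the differences scatter, not how accurate either level is.

This pair: a change of 0.1 kcal/mol in the difference, within the 0.9 kcal/mol that covers eight pairs in ten; the ranking is the same both times: the chloro member lies lower at B3LYP-D3(BJ)/def2-SVP and at ωB97M-V/def2-TZVP.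

How often such an estimate holds was counted on some computed cases of the class; for further cases it may hold less often.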